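`C/[N:3]=[N+:4](\C)[N-:9]C(=O)C(F)(F)F.COC[C:8]#[CH:5]`

Both reactions start from the same three-nitrogen partner, `C/[N:3]=[N+:4](\C)[N-:9]C(=O)C(F)(F)F`: N3 and N4 each carry a methyl group, N9 carries the trifluoroacetyl group, N4 holds the formal positive charge and N9 the formal negative one. Both also use a terminal alkyne, with a hydrogen on C5 and the varied group on C8. In each case N3-C5 and N9-C8 form, and a ring of five atoms closes.

The one change is the group on C8. The methoxymethyl member uses `[CH:5]#[C:8]COC`, and the 4-pyridyl member uses `[CH:5]#[C:8]c1ccncc1`. That group sits directly on an atom that gains a bond: C8 ends up joined to N9, the nitrogen with the trifluoroacetyl group. C5, the other alkyne carbon, stands right next to the change.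

What does the swap do to the barrier? And how do N9-C8 and N3-C5 respond at the transition state?

Unless something else is named, an energy here is an electronic energy at ωB97M-V/def2-TZVP on geometries from B3LYP-D3(BJ)/def2-SVP in the gas phase, and a barrier is counted from the separated molecules. In the calculation, from the methoxymethyl member to the 4-pyridyl member the barrier in electronic energy above the separated molecules at ωB97M-V/def2-TZVP//B3LYP-D3(BJ)/def2-SVP in the gas phase goes up by 2.7 kcal/mol, from 10.1 kcal/mol to 12.8 kcal/mol.

Now for the two transition states. The bond orders are of Wiberg's kind, in the IAO basis and the charges are IAO charges, at B3LYP-D3(BJ)/def2-SVP. The group was changed on C8, so the place to begin is the new bond at that carbon, then the one at the far end of the alkyne. In the computed structures, the transition state is early in both members. Looking across both, the two members are about the same in the mean share of their change in bond order that the two forming bonds have made, the charge on N3, the charge on N9 and the charge on C8, all at the transition state.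

How evenly do N9-C8 and N3-C5 change in each member? Here the synchronicity at the transition state of the 4-pyridyl member, 0.69, is smaller than that at the transition state of the methoxymethyl member, 0.88.

What about C5, the carbon that bears the hydrogen? At this atom, the charge on C5 at the transition state of the methoxymethyl member, -0.22 e, is more negative than that at the transition state of the 4-pyridyl member, -0.18 e.

Where does the step end? The two members lead to the ring products `COCC1=CN(C)N(C)N1C(=O)C(F)(F)F` and `CN1C=C(c2ccncc2)N(C(=O)C(F)(F)F)N1C`, and for these the reaction energy in electronic energy between the separate, relaxed molecules of the two sides at ωB97M-V/def2-TZVP//B3LYP-D3(BJ)/def2-SVP in the gas phase for the methoxymethyl member, -63.3 kcal/mol, is lower than that for the 4-pyridyl member, -61.4 kcal/mol.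

One last pair of barriers completes the comparison: the barrier in electronic energy above the separated molecules at B3LYP-D3(BJ)/def2-SVP in the gas phase for the 4-pyridyl member, 5.8 kcal/mol, is higher than that for the methoxymethyl member, 3.5 kcal/mol.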